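"How high is the barrier of this step, when one saddle point can carry so many different numbers?"

Read the structures first. In `C/[N+:6]([O-:2])=[CH:3]/c1ccc(F)cc1`, C3 carries a fluorophenyl ring and N6 carries a methyl group and O2. In `C[C:4]#[C:7]CO`, C4 carries a methyl group and C7 carries a hydroxymethyl group. The two partners meet in `C[N:6]1[O:2][C:4](C)=[C:7](CO)[C@H:3]1c1ccc(F)cc1`, which holds a five-membered ring. Two bonds form, C3-C7 and O2-C4. C3-N6 drops to a single bond, and C4-C7 drops to a double bond.

The step drawn here, read from left to right, is a 1,3-dipolar cycloaddition of a nitrone to an alkyne.

Now think about the climb as a forecaster did, from the drawing alone. The forecaster reasoned that the linear alkyne would have to bend. It reasoned that the nitrone would lose its conjugation with the fluorophenyl ring. It judged a disubstituted alkyne more demanding than a terminal one. The forecaster expected an electronic barrier above that of an activated alkene.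

For the energy of the whole step, the forecaster reasoned that two pi bonds would turn into two sigma bonds. It expected an alkyne to release more energy than an alkene would. It also thought the retained nitrogen-oxygen bond would be relatively weak. The forecaster concluded that the step would be clearly exothermic.

Before any number comes the convention: unless something else is named, an energy here is an electronic energy at ωB97M-V/def2-TZVP on geometries from B3LYP-D3(BJ)/def2-SVP in the gas phase and a barrier is counted from the separated molecules. Counted that way, the saddle point stands at a 14.7 kcal/mol barrier above the separated molecules, in electronic energy at ωB97M-V/def2-TZVP//B3LYP-D3(BJ)/def2-SVP in the gas phase.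

The blind forecast of 20.0 kcal/mol for the barrier in electronic energy above the separated molecules at ωB97M-V/def2-TZVP//B3LYP-D3(BJ)/def2-SVP in the gas phase came out 5.3 kcal/mol too high.

Now change the kind of energy, one term at a time. Zero-point energy is the vibrational energy that a molecule keeps even at absolute zero. With that term included, the climb comes to a 15.6 kcal/mol barrier above the separated molecules, in electronic energy with zero-point energy at ωB97M-V/def2-TZVP//B3LYP-D3(BJ)/def2-SVP in the gas phase. Going from electronic energy to electronic energy with zero-point energy at B3LYP-D3(BJ)/def2-SVP in the gas phase moves the barrier, counted from the separated molecules, by 0.9 kcal/mol: the two values count as about the same.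

The next kind is enthalpy, with a 15.1 kcal/mol barrier above the separated molecules, in enthalpy at ωB97M-V/def2-TZVP//B3LYP-D3(BJ)/def2-SVP in the gas phase. Going from electronic energy to enthalpy at B3LYP-D3(BJ)/def2-SVP in the gas phase moves the barrier, counted from the separated molecules, by 0.4 kcal/mol: the two values count as about the same.

Free energy comes next, and the calculation has a 29.8 kcal/mol barrier above the separated molecules, in free energy (harmonic, 1 atm) at ωB97M-V/def2-TZVP//B3LYP-D3(BJ)/def2-SVP in the gas phase. Going from electronic energy to free energy (harmonic, 1 atm) at B3LYP-D3(BJ)/def2-SVP in the gas phase raises the barrier, counted from the separated molecules, by 15.1 kcal/mol. With the low modes treated apart, the climb is a 29.9 kcal/mol barrier above the separated molecules, in free energy (low modes after Grimme, 1 atm) at ωB97M-V/def2-TZVP//B3LYP-D3(BJ)/def2-SVP in the gas phase. A change of standard state brings a 27.9 kcal/mol barrier above the separated molecules, in free energy (harmonic, 1 M) at ωB97M-V/def2-TZVP//B3LYP-D3(BJ)/def2-SVP in the gas phase. Going from electronic energy to free energy (harmonic, 1 M) at B3LYP-D3(BJ)/def2-SVP in the gas phase raises the barrier, counted from the separated molecules, by 13.2 kcal/mol. Applying both treatments yields a 28.0 kcal/mol barrier above the separated molecules, in free energy (low modes after Grimme, 1 M) at ωB97M-V/def2-TZVP//B3LYP-D3(BJ)/def2-SVP in the gas phase.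

Now return to the bare electronic energy and vary the level of theory. Keeping the structures of the saddle point and of the minima on both sides as B3LYP-D3(BJ)/def2-SVP gave them, the barrier in electronic energy above the separated molecules in the gas phase is 10.5 kcal/mol at B3LYP-D3(BJ)/def2-SVP, 17.1 kcal/mol at M06-2X/def2-TZVP, 9.4 kcal/mol at PBE0-D3(BJ)/def2-SVP, 17.7 kcal/mol at ωB97X-D/def2-TZVP and 14.7 kcal/mol at ωB97M-V/def2-TZVP.

Each comparison can also be read on its own. With B3LYP-D3(BJ)/def2-SVP as the reference, M06-2X/def2-TZVP//B3LYP-D3(BJ)/def2-SVP gives a barrier, counted from the separated molecules, that is 6.6 kcal/mol higher, in electronic energy in the gas phase. In a second comparison, with B3LYP-D3(BJ)/def2-SVP as the reference, ωB97X-D/def2-TZVP//B3LYP-D3(BJ)/def2-SVP gives a barrier, counted from the separated molecules, that is 7.2 kcal/mol higher, in electronic energy in the gas phase. A third comparison completes the set: with B3LYP-D3(BJ)/def2-SVP as the reference, PBE0-D3(BJ)/def2-SVP//B3LYP-D3(BJ)/def2-SVP gives a barrier, counted from the separated molecules, that is 1.1 kcal/mol lower, in electronic energy in the gas phase.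

Where does the step lead? The path ends with a reaction energy of -41.1 kcal/mol between the minima at the two ends of the path, in electronic energy at ωB97M-V/def2-TZVP//B3LYP-D3(BJ)/def2-SVP in the gas phase. It also has a reaction energy of -36.4 kcal/mol between the minima at the two ends of the path, in electronic energy at B3LYP-D3(BJ)/def2-SVP in the gas phase. The step also shows a reaction energy of -48.9 kcal/mol between the separate, relaxed molecules of the two sides, in electronic energy at ωB97M-V/def2-TZVP//B3LYP-D3(BJ)/def2-SVP in the gas phase.

The blind forecast of -32.0 kcal/mol for the reaction energy in electronic energy between the separate, relaxed molecules of the two sides at ωB97M-V/def2-TZVP//B3LYP-D3(BJ)/def2-SVP in the gas phase came out 16.9 kcal/mol too high.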